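The same two molecules stand at the start of both paths: the azide `N#CC[N:2]=[N+:3]=[N-:4]` and the alkyne `[CH:5]#[C:6]c1ccccn1`. What differs is which end meets which. Along the azide chain, N2 carries the cyanomethyl group, N3 is the middle nitrogen with the formal plus charge, and N4 is the terminal nitrogen with the formal minus charge. The alkyne offers two carbons: C6 carries the pyridine ring and C5 carries the hydrogen. Each end of the azide has to find one of these carbons, and there are two ways of pairing them.

On the substituted carbon at substituted nitrogen path, N2-C6 and N4-C5 form: `N#CC[N:2]=[N+:3]=[N-:4].c1ccc([C:6]#[CH:5])nc1>>N#CC[n:2]1[n:3][n:4][cH:5][c:6]1-c1ccccn1`. The pyridine ring then stands on the ring carbon next to the nitrogen with the cyanomethyl group, in `N#CC[n:2]1[n:3][n:4][cH:5][c:6]1-c1ccccn1`. On the substituted carbon at terminal nitrogen path, N2-C5 and N4-C6 form: `N#CC[N:2]=[N+:3]=[N-:4].c1ccc([C:6]#[CH:5])nc1>>N#CC[n:2]1[n:3][n:4][c:6](-c2ccccn2)[cH:5]1`. Here the pyridine ring stands on the ring carbon next to N4, in `N#CCn1cc(-c2ccccn2)nn1`.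

Either way two new bonds form, nothing leaves, and no bond is drawn as breaking outright. Each product holds a five-membered ring of three nitrogens and two carbons, and the cyano group comes along untouched. For a synthetic chemist these are two different compounds with the same formula, and the drawing alone ranks neither.

So the questions are plain. How far have the two new bonds come at each transition state? Does one of them run ahead of its partner? How high is each barrier above the starting molecules? Which pairing comes out with the smaller barrier, and by how much? And do the two products differ in energy?

Start with the progress of the new bonds, and with the measure for it: by bond order is meant the Wiberg bond order in the IAO basis, at B3LYP-D3(BJ)/def2-SVP. Take the pairing of the substituted carbon with the substituted nitrogen, where N2 reaches for C6 and N4 reaches for C5. In the calculation, N2-C6 has covered 21% of the way to its product bond order at the transition state of the substituted carbon at substituted nitrogen path, and N4-C5 has covered 22% of the way to its product bond order. Now the other pairing, where N2 reaches for C5 and N4 reaches for C6. Here the optimised structure has this picture: N2-C5 has covered 22% of the way to its product bond order at the transition state of the substituted carbon at terminal nitrogen path, and N4-C6 has covered 20% of the way to its product bond order.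

Next come the heights, and for these energies are given in electronic energy at ωB97M-V/def2-TZVP//B3LYP-D3(BJ)/def2-SVP in the gas phase, unless something else is named, and a barrier is counted from the separated molecules. The calculation finds that going from the substituted carbon at substituted nitrogen path to the substituted carbon at terminal nitrogen path raises the barrier in electronic energy above the separated molecules at ωB97M-V/def2-TZVP//B3LYP-D3(BJ)/def2-SVP in the gas phase by 3.5 kcal/mol, from 15.5 kcal/mol to 19.0 kcal/mol. Between the two pairings, the substituted carbon at substituted nitrogen path is favoured over the substituted carbon at terminal nitrogen path, of the paths computed.

What can be said about the two transition states themselves? Take the question of the partner bonds again, one path at a time. N4-C5 and N2-C6 are about equally far along at the transition state of the substituted carbon at substituted nitrogen path. The same question on the other pairing has this answer: at the transition state of the substituted carbon at terminal nitrogen path, N2-C5 and N4-C6 are about equally far along. How do the two paths compare when they are set next to each other? The two paths are about the same in the mean share of their change in bond order that the two forming bonds have made and the synchronicity, all at the transition state. And where do these structures stand on the way from the starting molecules to the products? The transition state is early in both paths.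

What differs in the drawing is still the partner of N2: the carbon with the pyridine ring on one path, the carbon with the hydrogen on the other.

Does the product side tell the two apart? In the computed energies, the reaction energy in electronic energy between the separate, relaxed molecules of the two sides at ωB97M-V/def2-TZVP//B3LYP-D3(BJ)/def2-SVP in the gas phase on the substituted carbon at substituted nitrogen path, -78.5 kcal/mol, and that on the substituted carbon at terminal nitrogen path, -78.6 kcal/mol, are about the same.

One more look at the barriers, at the level that produced the geometries: the barrier in electronic energy above the separated molecules at B3LYP-D3(BJ)/def2-SVP in the gas phase on the substituted carbon at terminal nitrogen path, 13.7 kcal/mol, is higher than that on the substituted carbon at substituted nitrogen path, 8.8 kcal/mol.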